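`O=[C:3]=[C:5](F)F.[CH:2]#[CH:6]`

As drawn, two fluorine atoms sit on C5 of `O=[C:3]=[C:5](F)F`, and that carbon bears no hydrogen. Its neighbour C3, the central carbon of the ketene, has one double bond to oxygen and one to C5, and it carries no other substituent. In `[CH:2]#[CH:6]`, C2 and C6 are joined by a triple bond, and each bears one hydrogen, with no other group at either end. These two are the only hydrogens in the step. The two alkyne carbons are alike as drawn, so the labels alone tell them apart. Neither molecule carries a formal charge. The whole step reads `O=[C:3]=[C:5](F)F.[CH:2]#[CH:6]>>O=[C:3]1[C:5](F)(F)[CH:6]=[CH:2]1`. As drawn, from left to right, this step is a [2+2] cycloaddition of a ketene with an alkyne to a cyclobutenone.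

Two bonds form, and both run between the two molecules. C5-C6 is a new bond from the carbon with the two fluorine atoms to one alkyne carbon. C3-C2 is a new bond from the carbon with the oxygen to the other alkyne carbon. Within the ketene, C5-C3 drops to a single bond, and the bond from C3 to oxygen is double on both sides of the equation. Within the alkyne, C2-C6 is drawn triple on the left and double on the right. No atom leaves and none arrives: every atom of the two molecules stands in the product, and no hydrogen or fluorine moves to another carbon. What is new in the product is a four-membered ring of carbon atoms, in which C3 keeps its oxygen, C5 its two fluorine atoms, and C2 and C6 their hydrogens.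

Geometries from B3LYP-D3(BJ)/def2-SVP; on them electronic energies in the gas phase, barriers from the separated molecules. This step's barrier is 9.9 kcal/mol at B3LYP/def2-SVP and 6.3 kcal/mol at B3LYP-D3(BJ)/def2-SVP: it moves by -3.6 kcal/mol. That move has a median of -6.1 kcal/mol in its class (33 steps computed alike) and runs from -8.1 kcal/mol to -4.7 kcal/mol in eight of ten: this step lies over the upper end of that span. The barrier at B3LYP/def2-SVP with the class's median added came within 2.0 kcal/mol of the barrier at B3LYP-D3(BJ)/def2-SVP in eight of ten or more of these steps: allow for as much on a next step of the class. For this step the sum is 3.8 kcal/mol and the barrier at B3LYP-D3(BJ)/def2-SVP 6.3 kcal/mol: 2.5 kcal/mol apart, outside the allowance; without the median added the miss is 3.6 kcal/mol; this step is one of the 33 steps counted.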